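`O=Cc1ccc(-[c:3]2[n:5][s:4][c:2](=O)[o:1]2)s1`

Take nothing on trust, and start with what is drawn. C3 carries a thiophene ring, and that ring bears a formyl group. C3 also sits in a five-membered ring, bonded to N5 and to O1. N5 links C3 to S4. C2 stands between O1 and S4 and carries a carbonyl oxygen of its own. The whole step reads `O=Cc1ccc(-[c:3]2[n:5][s:4][c:2](=O)[o:1]2)s1>>O=Cc1ccc([C:3]#[N+:5][S-:4])s1.O=[C:2]=[O:1]`. The step drawn here, read from left to right, is a loss of carbon dioxide from a 1,3,4-oxathiazol-2-one to a nitrile sulfide. Two bonds break as drawn, C3-O1 and S4-C2. O1 leaves with C2 as carbon dioxide, while C3, N5 and S4 stay on the thiophene. The formyl group and the thiophene ring are drawn alike on both sides.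

The forecaster reasoned that the step should run in one stage through a single transition state. It expected the two cleavages to advance unevenly, with C3-O1 going first. The forecaster argued that the oxygen lone pair would push toward C2 as the carbonyl forms, and that N5 would build its triple bond. Both effects should loosen C3-O1, while sulfur should keep hold of C2 somewhat longer. The height of the barrier was expected to come from two bonds lost against pi bonds gained, and the thiophene with its formyl group should help the nitrile sulfide only a little. The forecaster assumed a small net change in electronic energy, so it judged that the transition state should lie midway.

Each of these claims now needs testing against numbers. The heights need a convention: what follows is electronic energy at B3LYP-D3(BJ)/def2-SVP in the gas phase wherever nothing else is named, with each barrier counted from the minimum at the reactant end of the path. The bonds need one too: the charges are IAO charges and the bond orders are of Wiberg's kind, in the IAO basis.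

What do C3-O1 and S4-C2 look like near the opening of the stretch? At 1% of the stretch of the path in which the bonds change the electronic energy at B3LYP-D3(BJ)/def2-SVP in the gas phase is 5.6 kcal/mol above the minimum at the reactant end of the path, with C3-O1 at 1.43 Å (bond order 0.97), S4-C2 at 1.85 Å (0.97). Where on the way does the saddle point stand? The transition state comes at 50% of the stretch of the path in which the bonds change. How high is that saddle point? The calculation gives a barrier of 43.3 kcal/mol in electronic energy above the minimum at the reactant end of the path at ωB97M-V/def2-TZVP//B3LYP-D3(BJ)/def2-SVP in the gas phase. The path's own profile carries a barrier of 34.5 kcal/mol in electronic energy above the minimum at the reactant end of the path at B3LYP-D3(BJ)/def2-SVP in the gas phase. The blind forecast of 31.0 kcal/mol for the barrier in electronic energy above the minimum at the reactant end of the path at B3LYP-D3(BJ)/def2-SVP in the gas phase was 3.5 kcal/mol too low.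

And the sequence of C3-O1 and S4-C2? The blind forecast that C3-O1 would change before S4-C2 along the path has the numbers leaning in its favour: they put C3-O1 ahead, though not by enough on every measure for a firm call. C3-O1 reaches half of its change at 34% of the stretch of the path in which the bonds change, and S4-C2 reaches half of its change at 48% of that stretch. How far have the two breaking bonds gone at the saddle point? The blind forecast that the transition state would be central does not hold: the two breaking bonds have made 62% of their change in bond order at the transition state, on average: by that measure (under 40% early, over 60% late) it is late; where it lies on the way, in per cent of the stretch, is another measure. What of the shape of the whole path? The blind forecast that the path would run in one stage holds: the path runs in one stage.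

What is left of C3-O1 and S4-C2 at the far side of the stretch? At 99% of the stretch of the path in which the bonds change the electronic energy at B3LYP-D3(BJ)/def2-SVP in the gas phase is 19.5 kcal/mol above the minimum at the reactant end of the path, with C3-O1 at 2.44 Å (bond order 0.02), S4-C2 at 2.71 Å (0.10). The point at 99% of that stretch is not the path's end: its energy stands 12.1 kcal/mol above the minimum at the product end of the path. Next comes a reaction energy of 7.4 kcal/mol in electronic energy between the minima at the two ends of the path at B3LYP-D3(BJ)/def2-SVP in the gas phase. B3LYP-D3(BJ)/def2-SVP puts this step's reaction energy too low: on the same geometries ωB97M-V/def2-TZVP gives +18.2 kcal/mol.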